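`C[C@H](c1ccc(Br)cc1)[CH:5]=[O+:7][BH3-:1]`

Read from the drawing, C5 carries one hydrogen and a stereogenic carbon that bears a methyl group and a para-bromophenyl ring, and B1 carries three hydrogens, among them H1: `C[C@H](c1ccc(Br)cc1)[CH:5]=[O+:7][BH3-:1]>>C[C@H](c1ccc(Br)cc1)[CH2:5][O:7][BH2:1]`.

As drawn, from left to right, this step is a hydride shift from boron to carbon in the Lewis adduct of a borane and a carbonyl compound.

What is the molecule on the left? It is `[BH3-:1][O+:7]=[CH:5][C@H](C)c1ccc(Br)cc1`, an aldehyde bound through its carbonyl oxygen O7 to a borane. C5-O7 is drawn as a double bond. O7 bears a formal positive charge and B1 a formal negative charge, and the molecule as a whole is neutral. C5 has three bonded neighbours here, and B1 has four.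

What stands on the right? It is `[BH2:1][O:7][CH2:5][C@H](C)c1ccc(Br)cc1`, an alkoxyborane with no formal charge on any atom. C5 is a methylene carbon with the former H1 as one of its two hydrogens, and it has four bonded neighbours. B1 has two hydrogens and three bonded neighbours.

Which bonds differ between the two sides? The H1-C5 bond is new on the product side. The B1-H1 bond is gone. C5-O7 drops to a single bond. In the drawing, the atom that gives up H1 and the atom that receives it lie two bonds apart, through O7.

The two reaction energies told here are taken between the reactant and the product, each at its lowest located minimum, as the product side's energy less the reactant side's; the geometries, the harmonic frequencies and the energies all come from one level, B3LYP-D3(BJ)/def2-SVP in the gas phase; throughout this class one molecule becomes another.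

A correction of +2.8 kcal/mol leads from this step's reaction energy of -38.1 kcal/mol in electronic energy to -35.3 kcal/mol with zero-point energy.

The correction is a change in zero-point energy, the energy that every vibration keeps even at absolute zero: as many molecules leave as entered, and what changes is how stiff the vibrations are.

For the 14,077 computed steps of whatever class in which one molecule becomes another, the largest with 26 non-hydrogen atoms, around a median of 0.0 kcal/mol, four in five of the corrections lie from -0.9 kcal/mol to +1.8 kcal/mol; for any such step of a class not counted here the electronic reaction energy stands as the estimate; margin 1.8 kcal/mol.

Within the class, over 253 counted steps, the correction has its median at +2.6 kcal/mol; +2.1 kcal/mol to +2.8 kcal/mol holds four of five; this step's own correction lies at the upper end of that range.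

To estimate the reaction energy with zero-point energy of a further step of this class, add 2.6 kcal/mol to its electronic reaction energy and allow 0.5 kcal/mol (how far that range reaches from its median); it is the correction's spread that the margin measures: how accurate the reaction energy is at this level is another matter.

This step by the coarser rule: -38.1 kcal/mol unchanged, against -35.3 kcal/mol from the calculation, a gap of 2.8 kcal/mol, outside that rule's margin of 1.8 kcal/mol.

The class's rule on this step: -38.1 kcal/mol plus 2.6 kcal/mol gives -35.5 kcal/mol, 0.2 kcal/mol from the computed -35.3 kcal/mol, inside the class's margin of 0.5 kcal/mol; of the two the class's rule lands nearer.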